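`CC(=O)C[S:9]C.N#Cc1ccc([CH2:3][Br:8])cc1`

Start with what you can read off the structures, class, and leave the energies aside for now. You have two molecules. In the first, S9 is a sulfur with two carbon neighbours: a methyl group on one side and, on the other, a methylene group that leads on to a ketone carbonyl. In the second, C3 is a methylene carbon between Br8 and a benzene ring, and that ring carries a cyano group on the ring carbon opposite the one that bears C3.

Here is the step as drawn: `CC(=O)C[S:9]C.N#Cc1ccc([CH2:3][Br:8])cc1>>CC(=O)C[S@+:9](C)[CH2:3]c1ccc(C#N)cc1.[Br-:8]`. The step drawn here, read from left to right, is a bimolecular alkylation of a sulfide by an alkyl halide to a sulfonium salt.

Read the two sides against each other and you can name what changes. S9-C3 forms, and C3-Br8 breaks. Count the atoms at C3 as well: on the left it holds two hydrogens, the ring carbon and Br8; on the right the same two hydrogens, the ring carbon and S9. On the right-hand side S9 has three carbon neighbours and a positive formal charge, while Br8 stands alone as bromide with a negative charge. The left side is neutral; the right side is a cation and an anion. The methyl group, the ketone carbonyl and the cyano group are drawn the same on both sides.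

Two conventions now, for everything that comes. Unless something else is named, an energy here is an electronic energy at B3LYP-D3(BJ)/ma-def2-SVP (with p functions on hydrogen) in a conductor-like polarizable continuum model of acetonitrile, and a barrier is counted from the complex of the two partners; the geometries were optimised in that medium too. Bond orders are Wiberg bond orders in the IAO basis and charges are IAO charges.

Now walk along the path from the reactant end. Keep your eyes on C3 and its two neighbours in this story, S9 and Br8. What are the S9-C3 and C3-Br8 distances at a point on the climb, and where does the energy stand there? At 23% of the stretch of the path in which the bonds change the electronic energy at B3LYP-D3(BJ)/ma-def2-SVP (with p functions on hydrogen) in a conductor-like polarizable continuum model of acetonitrile is 8.0 kcal/mol above the complex of the two partners, with S9-C3 at 2.85 Å (bond order 0.12), C3-Br8 at 2.34 Å (0.67).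

Where does the transition state lie? The transition state lies at 51% of the stretch of the path in which the bonds change. Judged by how far the bond changes have come at the transition state, 50% on average (under 40% early, over 60% late), the transition state is central; the per cent of the stretch says where it lies on the way, which is another measure.

How high does the path go there? The calculation gives an 11.6 kcal/mol barrier in electronic energy above the complex of the two partners at B3LYP-D3(BJ)/ma-def2-SVP (with p functions on hydrogen) in a conductor-like polarizable continuum model of acetonitrile. Next to that stands a 19.6 kcal/mol barrier in electronic energy above the complex of the two partners at ωB97M-V/def2-TZVP//B3LYP-D3(BJ)/ma-def2-SVP (with p functions on hydrogen) in a conductor-like polarizable continuum model of acetonitrile. Along the path the bonds change in one stage.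

And at the close of the stretch, what do S9-C3 and C3-Br8 look like? At 100% of the stretch of the path in which the bonds change the electronic energy at B3LYP-D3(BJ)/ma-def2-SVP (with p functions on hydrogen) in a conductor-like polarizable continuum model of acetonitrile is 1.6 kcal/mol above the complex of the two partners, with S9-C3 at 1.97 Å (bond order 0.85), C3-Br8 at 3.12 Å (0.04). The point at 100% of that stretch is not the path's end: its energy stands 7.1 kcal/mol above the minimum at the product end of the path. The step comes out with a reaction energy of -5.5 kcal/mol in electronic energy between the minima at the two ends of the path at B3LYP-D3(BJ)/ma-def2-SVP (with p functions on hydrogen) in a conductor-like polarizable continuum model of acetonitrile.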